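Start at the reactant end of the path, with the two molecules side by side on the board: `O=[N+]([O-])c1cccc([N:3]=[N+:5]=[N-:6])c1.c1coc([C:8]#[CH:7])n1>>O=[N+]([O-])c1cccc(-[n:3]2[n:5][n:6][cH:7][c:8]2-c2ncco2)c1`. As drawn, from left to right, this step is a 1,3-dipolar cycloaddition of an azide to an alkyne.

Read the left side with me. You have a benzene ring with two substituents and one ring carbon between them: a nitro group and an azide chain. The chain runs N3, N5, N6, with N3 on the benzene ring, N5 in the middle with a formal positive charge and N6 at the end with a formal negative charge. Now take the second molecule. A triple bond joins C7 and C8. C7 carries the hydrogen, and C8 is bonded to an oxazole ring. That ring has five atoms, among them one oxygen and one nitrogen, and C8 is bonded to the ring carbon between those two.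

Now read the right side. You can see that two bonds form: N3-C8 and N6-C7. The three nitrogens and the two carbons are now joined up in one ring. The product holds a new five-membered ring, and the nitrophenyl group and the oxazole ring stand on neighbouring atoms of it.

The drawing stops there, and the rest of this lecture comes from the calculation. Two conventions for your notes. Unless the sentence names something else, read every energy as electronic energy at B3LYP-D3(BJ)/def2-SVP in the gas phase and every barrier as measured from the complex of the two partners. In the same way, charges are IAO charges and bond orders are Wiberg bond orders in the IAO basis.

How far apart are N3 and C8 at the start of the stretch in which the bonds change, and N6 and C7? In the calculation, at 1% of the stretch of the path in which the bonds change, the electronic energy at B3LYP-D3(BJ)/def2-SVP in the gas phase is 14.4 kcal/mol above the complex of the two partners, with N3-C8 at 2.54 Å (bond order 0.06), N6-C7 at 2.43 Å (0.08).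

Walk on along the path with your pencil on the energy profile. Where does the transition state lie? The transition state lies at 28% of the stretch of the path in which the bonds change. How high is it? The calculation gives a 21.3 kcal/mol barrier above the complex of the two partners, in electronic energy at B3LYP-D3(BJ)/def2-SVP in the gas phase. The same climb comes out as a 25.4 kcal/mol barrier above the complex of the two partners, in electronic energy at ωB97M-V/def2-TZVP//B3LYP-D3(BJ)/def2-SVP in the gas phase. Is this transition state early or late? Early or late is judged here by the bond orders: on average the two forming bonds have come 22% of their way at the transition state (early under 40%, late over 60%), which makes it early; the place on the way, in per cent of the stretch, is a second measure. The path has a single stage.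

Now walk on past the transition state. Where do N3 and C8 stand at a point on that side, and N6 and C7? At 75% of the stretch of the path in which the bonds change, the electronic energy at B3LYP-D3(BJ)/def2-SVP in the gas phase is 18.2 kcal/mol below the complex of the two partners, with N3-C8 at 1.81 Å (bond order 0.80), N6-C7 at 1.44 Å (1.15). The path goes on beyond the point at 75% of that stretch: the energy there is still 43.9 kcal/mol above the minimum at the product end of the path. The computed step carries a reaction energy that comes to -62.1 kcal/mol between the minima at the two ends of the path, in electronic energy at B3LYP-D3(BJ)/def2-SVP in the gas phase.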